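`CC(C)[C:3]1=[CH:8][CH2:2][C:6](=O)[O:5][C@H:7]1C`

Which bonds have to be broken and which made, from C2-C6 and C7-O5 through to C8-C3, in `CC(C)[C:3]1=[CH:8][CH2:2][C:6](=O)[O:5][C@H:7]1C>>CC(C)/[C:3]([CH:8]=[CH2:2])=[CH:7]/C.O=[C:6]=[O:5]`? The left side is the cyclic ester `CC(C)C1=CCC(=O)O[C@H]1C`. The right side holds the diene `C=C/C(=C\C)C(C)C` and carbon dioxide, `O=C=O`.

The step drawn here, read from left to right, is a retro-hetero-Diels-Alder loss of carbon dioxide from a 3,6-dihydro-2-pyranone to a diene.

Which bonds go? C2-C6 breaks, and C7-O5 breaks. C2-C6 joins the ring methylene to the carbonyl carbon. C7-O5 joins the ring oxygen to the ring carbon that carries the methyl group.

What is made? No pair of unconnected atoms gets a new bond here. The making happens among atoms that are already neighbours: C2-C8 rises to a double bond, C3-C7 rises to a double bond, and O5-C6 rises to a double bond. The one double bond between ring carbons in the reactant gives way: C8-C3 drops to a single bond.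

How do these bonds lie in the reactant? It holds one six-membered ring. Read around it, the atoms are C3, C8, C2, C6, O5 and C7, and C7 closes back onto C3. All six ring bonds are among the bonds named so far, and the right side of the reaction has no ring.

What do the labelled atoms carry? C3 bears the isopropyl group and no hydrogen. C8 bears one hydrogen, and C2 bears two. C6 carries the carbonyl oxygen, which has no label, and with O5 it makes up the ester group. C7 bears the methyl group and one hydrogen, and it is the stereocentre of the reactant.

Where does each atom end up? C6 leaves with O5 and the carbonyl oxygen as carbon dioxide. The carbons C2, C8, C3 and C7 make up the chain of the diene. C2 is its methylene end, and C7 is the other end, still with its methyl group. The isopropyl group stays on C3, an inner carbon of the chain. Every hydrogen stays on the carbon that held it in the reactant.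

How high is the barrier for this change, and how far have C2-C6 and C7-O5 come at the saddle point?

Counted from the minimum at the reactant end of the path, the energies are electronic, at B3LYP-D3(BJ)/def2-SVP in the gas phase; how far a bond has come is measured by the share made of its change in Wiberg bond order from end to end of the path. This step's barrier is 43.7 kcal/mol and its reaction energy +3.2 kcal/mol. The saddle point has C2-C6 at 1.78 Å (bond order 0.61) and C7-O5 at 2.24 Å (bond order 0.24).

At the saddle point the two breaking bonds have come 55% of their way on the mean; its class, 409 steps computed alike, has a median of 53%, with eight of ten from 50% to 56%: this step lies at the upper edge of that span, within a point of its end. Up to a reaction energy of -0.4 kcal/mol, their median, these steps make up the half with the lower reaction energies, with saddle points at a median of 53%; the other half at 54%: within a point of each other: in this class the two halves do not part; this step is of the half with the higher reaction energies. Three classes computed alike, in the order of their median reaction energies, each with that median and with the median of how far the bonds have come at its saddle points: a 1,3-dipolar cycloaddition of a nitrile sulfide to an alkyne, 205 steps: -75.4 kcal/mol, 18%; a six-electron ring closure of a dienylketene to a cyclohexa-2,4-dienone, 94 steps: -28.2 kcal/mol, 28%; this step's class, 409 steps: -0.4 kcal/mol, 53%.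

Of every 100 steps of this step's class 0 have the bond in C2-C6's place further along at the saddle point, 100 the one in C7-O5's place, and in 0 the two are level or no call can be made; in this step C7-O5 is the further along. In this step's class the bonds have come within 3 points of the class's median in eight of ten or more of the steps: so much to allow for on a next step of the class.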